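`Cl[C:7]1=[CH:3][CH:6]=[CH:2]CC1.CC[C:5]#[C:9]C(C)=O`

How high is the barrier of this step, and how far does that number differ from one level of theory to another?

The ring to look at has six atoms at the saddle point, C7, C3, C6, C2, C5 and C9, and its bonds change in this reaction: `Cl[C:7]1=[CH:3][CH:6]=[CH:2]CC1.CC[C:5]#[C:9]C(C)=O>>CC[C:5]1=[C:9](C(C)=O)[C@@:7]2(Cl)CC[C@@H:2]1[CH:6]=[CH:3]2`.

Take the two molecules in turn. In the six-membered ring of `Cl[C:7]1=[CH:3][CH:6]=[CH:2]CC1`, C7 carries the chlorine, double bonds join C7 to C3 and C6 to C2, and two methylene carbons link C7 and C2 on the other side. In `CC[C:5]#[C:9]C(C)=O`, a triple bond joins C5 and C9; C5 carries the ethyl group and C9 the acetyl group.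

Now read the drawing across the arrow. C7-C9 and C2-C5 are the two new bonds. C3-C6 rises to a double bond, while C7-C3 and C6-C2 each drop to a single bond. C9-C5, a triple bond on the left, is a double bond on the right. C7 and C2 become the bridgeheads of the product, and three bridges of two carbons each run between them.

As drawn, from left to right, this step is a Diels-Alder reaction with an alkyne as the dienophile. Turning an acyl group about its bond to the alkyne carbon can give more than one saddle point, and only one of them is given here, so its barrier is not shown to be the lowest; in a check of twelve reactions of ester and ketone alkynes (b3lyp-d3bj with def2-svp, three starts each, one group turned) two or three were found, the next about as high as the lowest on ten.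

The saddle point and the minima on both sides were optimised at B3LYP-D3(BJ)/def2-SVP, and every other level here is a single point on those geometries. Unless something else is named, an energy here is an electronic energy at B3LYP-D3(BJ)/def2-SVP in the gas phase and a barrier is counted from the separated molecules. With those structures held, two questions stay open. What does each other level do to the barrier, and what barrier results at each?

Take the shifts to begin with. Going from B3LYP-D3(BJ)/def2-SVP to M06-2X/6-311+G(d,p)//B3LYP-D3(BJ)/def2-SVP, in electronic energy in the gas phase, raises the barrier, counted from the separated molecules, by 6.8 kcal/mol. Turning to the other single-point level, going from B3LYP-D3(BJ)/def2-SVP to ωB97X-D/6-311+G(d,p)//B3LYP-D3(BJ)/def2-SVP, in electronic energy in the gas phase, raises the barrier, counted from the separated molecules, by 8.2 kcal/mol.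

As for the barriers themselves, keeping the structures of the saddle point and of the minima on both sides as B3LYP-D3(BJ)/def2-SVP gave them, the barrier in electronic energy above the separated molecules in the gas phase is 10.9 kcal/mol at B3LYP-D3(BJ)/def2-SVP, 17.7 kcal/mol at M06-2X/6-311+G(d,p) and 19.1 kcal/mol at ωB97X-D/6-311+G(d,p).

A final question concerns the whole step: what energy separates the two sides at each level? For the geometry's own level, the calculation gives a reaction energy of -48.5 kcal/mol at B3LYP-D3(BJ)/def2-SVP in the gas phase, in electronic energy, between the separate, relaxed molecules of the two sides. The next level in the same order comes to a reaction energy of -47.2 kcal/mol at M06-2X/6-311+G(d,p)//B3LYP-D3(BJ)/def2-SVP in the gas phase, in electronic energy, between the separate, relaxed molecules of the two sides. The remaining level has a reaction energy of -47.9 kcal/mol at ωB97X-D/6-311+G(d,p)//B3LYP-D3(BJ)/def2-SVP in the gas phase, in electronic energy, between the separate, relaxed molecules of the two sides.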